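`CO[c:2]1[cH:5][cH:3]c(=O)o[cH:8]1.CO[C:1]#[C:4]C>>CO[C:2]1=[CH:5][C@@H:3]2C(=O)O[C@H:8]1[C:1](OC)=[C:4]2C`

`CO[c:2]1[cH:5][cH:3]c(=O)o[cH:8]1.C[C:4]#[C:1]C(F)(F)F>>CO[C:2]1=[CH:5][C@H:3]2C(=O)O[C@@H:8]1[C:1](C(F)(F)F)=[C:4]2C`

One class holds both reactions shown: taken from left to right as drawn, either one is a Diels-Alder reaction of a 2-pyrone with an alkyne.

The single change between the two structures lies on C1 of the alkyne: the methoxy member carries a methoxy group there, the trifluoromethyl member a trifluoromethyl group. In each member the left-hand side holds two molecules. One is the same pyrone, a six-membered ring with one ring oxygen and a carbonyl group. It has a methoxy group of its own on C2, C5 and C8 as the neighbours of C2, and C3 bonded to C5 and to the carbonyl carbon. The other is the alkyne, with the triple bond C4-C1 and a methyl group on C4. The right-hand side holds one molecule, a bridged bicyclic lactone with C3 and C8 as its bridgeheads. Two bonds are new on the right-hand side, the same two in both members: C3-C4 forms and C8-C1 forms. No bond breaks. In the ring of the pyrone, C3-C5 drops to a single bond, C2-C8 drops to a single bond and C5-C2 rises to a double bond, while C4-C1 drops from a triple to a double bond. The changed group stands directly on an atom whose bonds change, on both sides: on the left-hand side C1 is one end of the triple bond, and on the right-hand side C1 is one end of the double bond and of the new bond C8-C1.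

The same structures, those optimised at B3LYP-D3(BJ)/def2-SVP, are used at both levels; only the level changes; the reaction energies stay electronic and in the gas phase; one definition serves both members: right-hand side less left-hand side, taken between the separate, relaxed molecules of the two sides; two reaction energies within 1.0 kcal/mol of each other are too close to call; otherwise the more negative one is named as the lower.

At M06-2X/def2-TZVP, -44.3 kcal/mol is computed as the reaction energy of the methoxy member, -43.0 kcal/mol as that of the trifluoromethyl member: the methoxy member is lower in reaction energy by 1.3 kcal/mol.

The methoxy member's reaction energy at ωB97M-V/def2-TZVP amounts to -50.6 kcal/mol, the trifluoromethyl member's to -48.4 kcal/mol, so that the methoxy member lies 2.2 kcal/mol lower.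

On paper, the trifluoromethyl member's reaction forwards and the methoxy member's backwards add up to an exchange, whose energy is the trifluoromethyl member's reaction energy less the methoxy member's.

From M06-2X/def2-TZVP to ωB97M-V/def2-TZVP, -6.3 kcal/mol is the shift of the methoxy member's reaction energy and -5.4 kcal/mol that of the trifluoromethyl member's; with its sign, the difference is +1.3 kcal/mol before and +2.2 kcal/mol after the change, 0.9 kcal/mol apart.

In this class, where 533 pairs of 315 reactions are counted, a reaction energy shifts by 4.8 kcal/mol in the median, a difference by 0.5 kcal/mol (sizes only); eight in ten differences change by 0.8 kcal/mol at most; a lower member is named at M06-2X/def2-TZVP in 421 pairs; at ωB97M-V/def2-TZVP that member stays lower in 389, gives way in none, and the call is too close in 32; this pair is part of that count.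

On a further pair from this class, take the difference as it stands at M06-2X/def2-TZVP and use that value at ωB97M-V/def2-TZVP: eight pairs out of ten stay within 0.8 kcal/mol; in 389 of the 421 ranked pairs the lower member stays the same; for a single reaction energy the median shift is 4.8 kcal/mol, two times the difference's 0.5 kcal/mol or more; the 0.8 kcal/mol reflects how the differences scatter, not how accurate either level is.

Carried over unchanged, this pair's difference would be off by 0.9 kcal/mol, outside the 0.8 kcal/mol allowed; at M06-2X/def2-TZVP as at ωB97M-V/def2-TZVP, the lower reaction energy belongs to the methoxy member.

How often such an estimate holds was counted on some computed cases of the class; for further cases it may hold less often.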